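Student: Here is the step I am stuck on: `[CH2:5]=[NH+:3][CH2-:7].C[C:9](C)=[CH2:8]>>C[C:9]1(C)[CH2:7][NH:3][CH2:5][CH2:8]1`. How high is its barrier, and what does its transition state look like?

Tutor: Let us follow somebody who saw only these structures. Seeing them, the forecaster thought that C5, N3 and C7 would add as a dipole across the carbon-carbon double bond. The step drawn here, read from left to right, is a 1,3-dipolar cycloaddition of an azomethine ylide to an alkene. Partner A is `[CH2:5]=[NH+:3][CH2-:7]`, which bears N3, C5 and C7, and partner B is `[CH2:8]=[C:9](C)C`, which bears C8 and C9.

Now read the drawing with me. N3 carries a hydrogen and stands between C5 and C7, C8 is a methylene end, and C9 carries two methyl groups. C5-C8 and C7-C9 are the two bonds that form. The drawn double bonds C8-C9 and C5-N3 each drop to a single bond, and the ring that closes holds five atoms.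

From there the forecaster reasoned that a dipole with no stabilizing groups on its ends would be very reactive and electron-rich. The forecaster judged that the alkene would be electron-rich as well, and that this would make the orbital match unfavourable. Even so, a strong release of energy on closing the ring should keep the barrier down. The forecaster reasoned next that the two forming bonds would differ in length. C8 has no substituent, so C5-C8 was expected to be the shorter bond. The two methyl groups on C9 should get in the way of C7, and C7-C9 should be the longer one. The forecaster concluded that a strongly exothermic reaction of so reactive a dipole would reach its transition state early, with both forming bonds still long.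

Now we can open the calculation, beginning with the geometry. At the bond to the methylene end, the optimised structure has C5-C8 measuring 2.49 Å at the transition state, and the forecast of 2.20 Å for C5-C8 is 0.29 Å shorter than the calculated value. The bond to the carbon with the two methyl groups comes next, with C7-C9 measuring 2.47 Å. The forecast of 2.45 Å for C7-C9 is 0.02 Å shorter than the calculated value and counts as a hit. For scale, the product has C5-C8 measuring 1.56 Å at the product end of the path and C7-C9 measuring 1.56 Å.

How far have the new bonds come at that point? Charges are IAO charges and bond orders are Wiberg bond orders in the IAO basis, at B3LYP-D3(BJ)/def2-SVP. The bond order of C5-C8 at the transition state, 0.26, and that of C7-C9, 0.24, are about the same. C5-C8 has covered 26% of the way to its product bond order at the transition state, and C7-C9 has covered 25% of the way to its product bond order. The blind forecast that the transition state would be early holds: the transition state is early.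

The old bonds are worth a look as well. Within the three-atom unit, the saddle point has a bond order of 1.35 for C5-N3 at the transition state and a bond order of 1.34 for N3-C7, and the alkene part has a bond order of 1.65 for C8-C9.

That leaves the energy, the part of your question we have saved. The level is ωB97M-V/def2-TZVP//B3LYP-D3(BJ)/def2-SVP in the gas phase, the energies are given in electronic energy and a barrier is counted from the complex of the two partners, unless something else is named. Reshaping the two molecules has its price: the electronic distortion energy of partner A at B3LYP-D3(BJ)/def2-SVP in the gas phase, 6.2 kcal/mol, and that of partner B, 6.2 kcal/mol, are about the same. Against that price stands an electronic interaction energy of -11.2 kcal/mol between the two distorted partners at the transition state at B3LYP-D3(BJ)/def2-SVP in the gas phase. Over the whole step, the calculation arrives at a -67.0 kcal/mol reaction energy in electronic energy between the minima at the two ends of the path at ωB97M-V/def2-TZVP//B3LYP-D3(BJ)/def2-SVP in the gas phase. And the climb you asked about comes out as a barrier of 7.1 kcal/mol in electronic energy above the complex of the two partners at ωB97M-V/def2-TZVP//B3LYP-D3(BJ)/def2-SVP in the gas phase. The blind forecast of 10.0 kcal/mol for the barrier in electronic energy above the complex of the two partners at ωB97M-V/def2-TZVP//B3LYP-D3(BJ)/def2-SVP in the gas phase lies 2.9 kcal/mol over the calculated value.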